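`CS[c:7]1o[cH:8][cH:6][cH:1]1.Fc1cccc([CH:2]=[O:3])c1`

Notes to self: what does swapping the aryl group on C2 do to the barrier when an aldehyde adds across this furan ring?

Start from the 3-fluorophenyl reaction as drawn: `CS[c:7]1o[cH:8][cH:6][cH:1]1.Fc1cccc([CH:2]=[O:3])c1>>CS[C@@:7]12O[C@@H:8]([CH:6]=[CH:1]1)[C@H:2](c1cccc(F)c1)[O:3]2`. The furan `CS[c:7]1[cH:1][cH:6][cH:8]o1` has its methylthio group on C7 and meets the aldehyde `[O:3]=[CH:2]c1cccc(F)c1`. Two bonds form, C8-C2 and C7-O3. C2-O3 drops to a single bond. In the ring, C8-C6 and C1-C7 drop to single bonds, and C6-C1 rises to a double bond. The other member uses `[O:3]=[CH:2]c1ccccc1Cl` as its aldehyde, with the same furan. The 2-chlorophenyl group replaces the 3-fluorophenyl group on C2, and nothing else differs. The change sits directly on a reacting atom, one that gains a bond.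

Open questions: does the barrier move, and which way? What happens at the transition state? Where does each step end?

Barrier, then. The level is ωB97M-V/def2-TZVP//B3LYP-D3(BJ)/def2-SVP in the gas phase, the energies are given in electronic energy and a barrier is counted from the separated molecules, unless something else is named. Across the pair, from the 2-chlorophenyl member to the 3-fluorophenyl member the barrier in electronic energy above the separated molecules at ωB97M-V/def2-TZVP//B3LYP-D3(BJ)/def2-SVP in the gas phase goes up by 2.7 kcal/mol, from 19.9 kcal/mol to 22.6 kcal/mol.

Now the two transition states, each with its reacting atoms in a ring of six atoms, exo. For what comes next, bond orders are Wiberg bond orders in the IAO basis and charges are IAO charges, at B3LYP-D3(BJ)/def2-SVP. C2 carries the changed group, so the bond to ask about is C8-C2, then its partner C7-O3. Which of the two has come further in each member? At the transition state of the 2-chlorophenyl member, C7-O3 is less advanced than C8-C2, and at the transition state of the 3-fluorophenyl member, C8-C2 is further along than C7-O3.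

Where on the path does the saddle point sit? The transition state is central in both members.

What about the charges on the four reacting atoms, and how evenly the bonds change? The two members are about the same in the mean share of their change in bond order that the two forming bonds have made, the charge on C8, the charge on C7, the charge on C2, the charge on O3 and the synchronicity, all at the transition state.

Next, the far end of the path, the bridged products `CS[C@]12C=C[C@H](O1)[C@H](c1cccc(F)c1)O2` and `CS[C@@]12C=C[C@@H](O1)[C@@H](c1ccccc1Cl)O2`. The reaction energy in electronic energy between the separate, relaxed molecules of the two sides at ωB97M-V/def2-TZVP//B3LYP-D3(BJ)/def2-SVP in the gas phase for the 2-chlorophenyl member, -0.4 kcal/mol, is lower than that for the 3-fluorophenyl member, 2.1 kcal/mol.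

To set beside the barrier pair above: the barrier in electronic energy above the separated molecules at B3LYP-D3(BJ)/def2-SVP in the gas phase for the 2-chlorophenyl member, 19.3 kcal/mol, is lower than that for the 3-fluorophenyl member, 22.0 kcal/mol.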